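Student: In this step from an amine borane to an imine, which atoms change partners, and how high is the barrier?

Tutor: Begin with the groups on the reacting atoms in the drawing, `C1CC1[NH2+:8][BH3-:6].CCC[N:5]=[CH2:2]>>C1CC1[NH:8][BH2:6].CCC[NH:5][CH3:2]`.

The step drawn here, read from left to right, is a transfer of two hydrogens from an amine borane to an imine.

In the amine borane `[BH3-:6][NH2+:8]C1CC1`, N8 carries a cyclopropyl group, the hydrogen H8 and the boron B6, and it bears the formal positive charge. B6 carries H6 and two other hydrogens, and it bears the formal negative charge. In the imine `[CH2:2]=[N:5]CCC`, N5 carries a propyl chain and is double-bonded to C2, a methylene end. H8 leaves N8 and passes to N5: H8-N8 breaks and H8-N5 forms. H6 leaves B6 and passes to C2: B6-H6 breaks and H6-C2 forms. C2-N5 drops to a single bond. One product is `[BH2:6][NH:8]C1CC1`, where N8 and B6 stand without formal charges and B6 keeps two hydrogens. The other is `CCC[NH:5][CH3:2]`, where N5 carries the former H8, the propyl chain and a methyl group built from C2.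

As its zero a barrier has the separated molecules; a solvent model enters by single points alone, on the geometries optimised in the gas phase; all barriers rest on electronic energies from B3LYP-D3(BJ)/def2-SVP.

The barrier of this step is 4.2 kcal/mol in the gas phase, 11.1 kcal/mol in a conductor-like polarizable continuum model of acetonitrile: a change of +6.9 kcal/mol.

In the class as counted, 117 steps, this change of medium moves the barrier by +9.4 kcal/mol in the median; +6.9 kcal/mol to +11.1 kcal/mol covers eight of ten steps; this step is one of the counted; it lies at the lower edge of that span.

Where a further step of this class comes in, the class's rule gives that step's barrier in the conductor-like model of acetonitrile as the one in the gas phase plus 9.4 kcal/mol, plus or minus 2.5 kcal/mol (so far does the span reach from its median); the margin speaks of the shift alone and leaves open whether the continuum model is right.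

On the present step 4.2 kcal/mol plus 9.4 kcal/mol comes out at 13.6 kcal/mol; the barrier computed in the conductor-like model of acetonitrile is 11.1 kcal/mol, so that 2.5 kcal/mol lies between the two, inside the margin; without the 9.4 kcal/mol of the rule the gap is 6.9 kcal/mol. With the geometries unchanged, a better level, ωB97M-V/def2-TZVP, gives this step a gas-phase barrier of 12.0 kcal/mol.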